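`C[C:7]#[N+:4][CH-:2][C:8](Cl)=[C:5](C)[CH3:9]`

As drawn, the chloro member carries a chlorine atom on C8: `C[C:7]#[N+:4][CH-:2][C:8](Cl)=[C:5](C)[CH3:9]>>C/[CH:7]=[N:4]/[CH:2]=[C:8](/Cl)[C:5](C)=[CH2:9]`. The phenoxy member carries a phenoxy group at that position, and nothing else in the structure differs: `C[C:7]#[N+:4][CH-:2][C:8](Oc1ccccc1)=[C:5](C)[CH3:9]>>C/[CH:7]=[N:4]/[CH:2]=[C:8](/Oc1ccccc1)[C:5](C)=[CH2:9]`. C7 bears a methyl group and is triply bonded to N4 in the reactant. C5 bears a methyl group beside C9, the carbon that gives up H9.

In both members H9-C9 breaks and H9-C7 forms, and H9 passes from one end of the chain to the other. Four further bonds change as drawn: C9-C5 rises to a double bond, C8-C2 rises to a double bond, C5-C8 drops to a single bond, and N4-C7 drops to a double bond. The varied group therefore stands on none of the atoms that gain or lose a bond, and on no neighbour of them. C8 is joined through C5 to C9, and through C2 and N4 to C7.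

Does a change at this position reach the barrier, and by how much? Does it alter the balance between the breaking bond and the forming bond? Unless the sentence names something else, read every energy as electronic energy at ωB97M-V/def2-TZVP on geometries from B3LYP-D3(BJ)/def2-SVP in the gas phase and every barrier as measured from the reactant at its lowest located minimum. Across the pair, going from the phenoxy member to the chloro member lowers the barrier in electronic energy above the reactant at its lowest located minimum at ωB97M-V/def2-TZVP//B3LYP-D3(BJ)/def2-SVP in the gas phase by 2.0 kcal/mol, from 15.9 kcal/mol to 13.9 kcal/mol.

The saddle points come next. By bond order is meant the Wiberg bond order in the IAO basis, by charge the IAO charge, at B3LYP-D3(BJ)/def2-SVP. C9 is separated from C8 by one atom. The bond to ask about is H9-C9, and then H9-C7. How far has each come in the two members? At the transition state of the chloro member, H9-C9 and H9-C7 are about equally far along, and at the transition state of the phenoxy member, H9-C9 and H9-C7 are about equally far along. Along the path, the transition state is central in both members. Set side by side, the two members are about the same in the mean share of their change in bond order that the two forming and breaking bonds have made, the charge on H9, the charge on C9, the charge on C7 and the synchronicity, all at the transition state.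

The step ends in `[CH2:9]=[C:5](C)/[C:8](Cl)=[CH:2]\[N:4]=[CH:7]\C` for the chloro member and in `[CH2:9]=[C:5](C)/[C:8](=[CH:2]\[N:4]=[CH:7]\C)Oc1ccccc1` for the phenoxy member, each with the former H9 on C7 and a methylene end at C9. For these end points, the reaction energy in electronic energy between the reactant and the product, each at its lowest located minimum at ωB97M-V/def2-TZVP//B3LYP-D3(BJ)/def2-SVP in the gas phase for the phenoxy member, -25.8 kcal/mol, and that for the chloro member, -26.2 kcal/mol, are about the same. At the level of the geometries themselves, the barrier in electronic energy above the reactant at its lowest located minimum at B3LYP-D3(BJ)/def2-SVP in the gas phase for the chloro member, 12.0 kcal/mol, is lower than that for the phenoxy member, 13.4 kcal/mol.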